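How high is the barrier of this step, when I keep meeting several different numbers for the same saddle point?

Start with the bonds in `CC(C)(C)c1ncc[c:5](=[O:1])[nH:7]1.[OH2:2]>>CC(C)(C)c1ncc[c:5]([OH:1])[n:7]1.[OH2:2]`: H7-O2 and O1-H2 form, H7-N7 and O2-H2 break. H7 moves from N7 to O2, and H2 moves from O2 to O1, so the relay molecule gives up one hydrogen and takes up another. C5-O1 drops to a single bond. The tert-butyl group carries no label, and none of its bonds changes. As drawn, from left to right, this step is a tautomerisation by a 1,3-proton shift over one relay molecule.

What has to be settled? How high does the saddle point of this step stand? In which kind of energy is that height counted, and from which starting point? We will take these one at a time.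

We need one convention to begin with. Read every energy as electronic energy at ωB97M-V/def2-TZVP on geometries from B3LYP-D3(BJ)/ma-def2-SVP (with p functions on hydrogen) in a conductor-like polarizable continuum model of water unless the sentence names something else, and every barrier as measured from the separated molecules; the geometries were optimised in that medium too. On that footing the calculation gives a barrier of 11.3 kcal/mol above the separated molecules, in electronic energy at ωB97M-V/def2-TZVP//B3LYP-D3(BJ)/ma-def2-SVP (with p functions on hydrogen) in a conductor-like polarizable continuum model of water.

Now go from one kind of energy to the next. Zero-point energy is the vibrational energy that every molecule retains in its lowest vibrational state. With that term in place, the step has a barrier of 9.1 kcal/mol above the separated molecules, in electronic energy with zero-point energy at ωB97M-V/def2-TZVP//B3LYP-D3(BJ)/ma-def2-SVP (with p functions on hydrogen) in a conductor-like polarizable continuum model of water. Enthalpy is the next kind, and for it the saddle point stands at a barrier of 7.7 kcal/mol above the separated molecules, in enthalpy at ωB97M-V/def2-TZVP//B3LYP-D3(BJ)/ma-def2-SVP (with p functions on hydrogen) in a conductor-like polarizable continuum model of water. Free energy comes next, and here the step shows a barrier of 19.4 kcal/mol above the separated molecules, in free energy (harmonic, 1 atm) at ωB97M-V/def2-TZVP//B3LYP-D3(BJ)/ma-def2-SVP (with p functions on hydrogen) in a conductor-like polarizable continuum model of water. What does the treatment of the low modes do? That treatment brings a barrier of 19.4 kcal/mol above the separated molecules, in free energy (low modes after Grimme, 1 atm) at ωB97M-V/def2-TZVP//B3LYP-D3(BJ)/ma-def2-SVP (with p functions on hydrogen) in a conductor-like polarizable continuum model of water. The standard state is the last choice on this line. Moving it gives a barrier of 17.5 kcal/mol above the separated molecules, in free energy (harmonic, 1 M) at ωB97M-V/def2-TZVP//B3LYP-D3(BJ)/ma-def2-SVP (with p functions on hydrogen) in a conductor-like polarizable continuum model of water. With the low modes treated as before, the figure is a barrier of 17.5 kcal/mol above the separated molecules, in free energy (low modes after Grimme, 1 M) at ωB97M-V/def2-TZVP//B3LYP-D3(BJ)/ma-def2-SVP (with p functions on hydrogen) in a conductor-like polarizable continuum model of water.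

Now the starting point. Two partners can be taken as separated molecules, and they can also be taken as the complex that they form. So far every number has had the separated molecules as its zero. The other zero gives a barrier of 17.0 kcal/mol above the complex of the two partners, in electronic energy at ωB97M-V/def2-TZVP//B3LYP-D3(BJ)/ma-def2-SVP (with p functions on hydrogen) in a conductor-like polarizable continuum model of water. Taken in free energy, that zero gives a barrier of 14.6 kcal/mol above the complex of the two partners, in free energy (harmonic, 1 M) at ωB97M-V/def2-TZVP//B3LYP-D3(BJ)/ma-def2-SVP (with p functions on hydrogen) in a conductor-like polarizable continuum model of water.

How far apart do the two zeros lie? Counted from the complex of the two partners the barrier in electronic energy at B3LYP-D3(BJ)/ma-def2-SVP (with p functions on hydrogen) in a conductor-like polarizable continuum model of water is 5.7 kcal/mol higher than counted from the separated molecules. One caution: in a basis of this size each partner borrows the other's basis functions once the two are close, which lowers the complex and the transition state by a few kcal/mol against the separated molecules (basis-set superposition).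

Where does the step lead? The step has a reaction energy between the minima at the two ends of the path, in electronic energy at B3LYP-D3(BJ)/ma-def2-SVP (with p functions on hydrogen) in a conductor-like polarizable continuum model of water that comes to 5.9 kcal/mol. It also has a reaction energy between the minima at the two ends of the path, in electronic energy at ωB97M-V/def2-TZVP//B3LYP-D3(BJ)/ma-def2-SVP (with p functions on hydrogen) in a conductor-like polarizable continuum model of water that comes to 4.1 kcal/mol.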